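Reading `C/C(c1ccccn1)=[C:2]1/[CH2:7][C:9](=O)[O:1]1>>CC(c1ccccn1)=[C:2]=[CH2:7].O=[C:9]=[O:1]`, two bonds have to break, C7-C9 and O1-C2. On the making side, C7-C2 rises to a double bond and C9-O1 rises to a double bond. The step drawn here, read from left to right, is a loss of carbon dioxide from a 4-alkylidene beta-lactone to an allene.

The starting material has a four-membered ring made of O1, C2, C7 and C9. C9 is the lactone carbonyl carbon: it carries a doubly bonded oxygen outside the ring and is tied to O1 and C7 inside it. O1 is the ring oxygen, and it bridges C9 and C2. C7 is a plain methylene, with two hydrogens, between C2 and C9. C2 is bound to O1 and C7 in the ring, and it also carries a double bond to an unlabelled carbon outside the ring. That outer carbon bears a methyl group and a pyridine ring, attached through the ring carbon next to the pyridine nitrogen. The methyl group and the pyridine ring stand outside every bond that changes. No hydrogen moves in the step as drawn, and neither side of the arrow shows a formal charge.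

Breaking C7-C9 and O1-C2 opens the four-membered ring at two places and gives two molecules. One is the allene: C2 now bears two double bonds, one to the carbon with the methyl group and the pyridine ring, and one to C7, which is a terminal methylene. The other is carbon dioxide, with C9 doubly bonded to O1 and to the old carbonyl oxygen.

On geometries from B3LYP-D3(BJ)/def2-SVP throughout: electronic energies in the gas phase, with barriers from the reactant at its lowest located minimum. This step's barrier is 50.3 kcal/mol at B3LYP-D3(BJ)/def2-SVP and 53.8 kcal/mol at ωB97M-V/def2-TZVP: it moves by +3.5 kcal/mol. Over 39 steps of the class, computed alike, that change has a median of +3.8 kcal/mol; its middle eight tenths run from +3.2 kcal/mol to +4.4 kcal/mol: this step lies inside that span. What to allow for on a next step of this class computed alike: 0.6 kcal/mol around the barrier at B3LYP-D3(BJ)/def2-SVP with the class's median added, as in eight of ten or more of these steps. This step's own sum, 54.1 kcal/mol, misses its barrier at ωB97M-V/def2-TZVP by 0.3 kcal/mol: within the allowance; taken as it is, the barrier at B3LYP-D3(BJ)/def2-SVP misses that at ωB97M-V/def2-TZVP by 3.5 kcal/mol; this step is one of the 39 steps counted.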